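`C[C:9](C)=[S+:7][O-:1].Fc1cc(F)cc([C:5]#[CH:8])c1>>C[C:9]1(C)[S:7][O:1][C:5](c2cc(F)cc(F)c2)=[CH:8]1`

`C[C:9](C)=[S+:7][O-:1].C[C:5]#[CH:8]>>C[C:9]1(C)[S:7][O:1][C:5](C)=[CH:8]1`

The two reactions drawn here belong to one class: read from left to right, each is a 1,3-dipolar cycloaddition of a sulfine (a thiocarbonyl oxide) to an alkyne.

In the 3,5-difluorophenyl member and the methyl member alike, the sulfine is the same molecule: its sulfur, S7, carries the oxygen O1 and is double-bonded to C9, which bears two methyl groups. As drawn, S7 has a formal positive charge and O1 a formal negative charge. The second partner in each reaction is a terminal alkyne, whose triple bond C8-C5 has a hydrogen on C8 and a substituent on C5. Two bonds form in each reaction: C9-C8 joins the carbon end of the sulfine to the hydrogen-bearing alkyne carbon, and O1-C5 joins the oxygen end to the substituted alkyne carbon. No bond breaks as drawn. C9-S7 drops to a single bond, and C8-C5 drops to a double bond. The one group that is changed is the substituent on C5: in the 3,5-difluorophenyl member it is a benzene ring with two fluorines, both meta to the ring carbon attached to C5; in the methyl member it is a methyl group. This group sits directly on C5, one of the atoms that receives a new bond. Each product is a neutral five-membered ring of C9, S7, O1, C5 and C8, with a double bond between C5 and C8, two methyl groups on C9, a hydrogen on C8 and the member's own group on C5.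

One set of geometries, from B3LYP-D3(BJ)/def2-SVP, serves both levels; a gap is called only where it is larger than 1.0 kcal/mol; the zero of both barriers is the separated molecules; electronic energy and the gas phase hold for every barrier here. The 3,5-difluorophenyl member comes to a barrier of 12.9 kcal/mol at B3LYP-D3(BJ)/def2-SVP, the methyl member to one of 14.2 kcal/mol: the 3,5-difluorophenyl member has the lower one, by 1.3 kcal/mol. At B3LYP-D3(BJ)/def2-TZVP, the 3,5-difluorophenyl member has a barrier of 19.5 kcal/mol and the methyl member one of 21.5 kcal/mol; between the two lies a gap of 2.0 kcal/mol, the 3,5-difluorophenyl member being the lower. The change from B3LYP-D3(BJ)/def2-SVP to B3LYP-D3(BJ)/def2-TZVP moves the 3,5-difluorophenyl member's barrier by +6.6 kcal/mol and the methyl member's by +7.3 kcal/mol; the gap between the two, counted as the methyl member's barrier less the 3,5-difluorophenyl member's, changes from +1.3 kcal/mol to +2.0 kcal/mol, by 0.7 kcal/mol. With 562 pairs of 457 reactions of this class counted, by size, the median move is 8.1 kcal/mol for a barrier and 0.6 kcal/mol for a gap, and eight gaps of ten move by 1.0 kcal/mol or less; of the 276 pairs whose gap is called at B3LYP-D3(BJ)/def2-SVP, the order is kept at B3LYP-D3(BJ)/def2-TZVP by 217, turned round by none and too close to call for 59; this pair is among those counted. If a further pair of this class is in question, the gap at B3LYP-D3(BJ)/def2-SVP carries over to B3LYP-D3(BJ)/def2-TZVP as it is, within 1.0 kcal/mol in eight cases of ten; a single barrier is another matter: its median move, 8.1 kcal/mol, is at least twice the gap's, 0.6 kcal/mol; how true either level is lies outside these numbers. This pair's gap moves by 0.7 kcal/mol, within the 1.0 kcal/mol that eight of ten keep; the order of the two holds, with the 3,5-difluorophenyl member the lower at B3LYP-D3(BJ)/def2-SVP as at B3LYP-D3(BJ)/def2-TZVP.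

How often such an estimate holds was counted on some computed cases of the class; for further cases it may hold less often.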